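The reactant side holds two separate molecules: `C=CC[N:6]=[N+:8]=[N-:9]`, an azide whose chain of three nitrogens hangs on an allyl group, and `C[C:2](C)=[CH2:7]`, an alkene with two methyl groups on one carbon of its double bond and a methylene end on the other. The product `C=CC[N:6]1[N:8]=[N:9][C:2](C)(C)[CH2:7]1` is a ring of five atoms that keeps the allyl group on nitrogen. Two bonds form, N6-C7 and N9-C2; none breaks. In the calculation, where the path begins, the two partners lie side by side in one complex.

Bond by bond, the Wiberg order (IAO basis, at B3LYP-D3(BJ)/def2-SVP) at the reactant end of the path, then at the transition state, then at the product end: N6-C7 0.00, 0.33, 0.98; N9-C2 0.00, 0.33, 0.95; N6-N8 1.54, 1.43, 1.16; C7-C2 1.91, 1.53, 0.97; N8-N9 2.30, 2.08, 1.80. A synchronicity of 1 would mean that the bonds that form or break (N6-C7 and N9-C2) have all gone through the same share of their change in bond order at the transition state; it is 0.98, and the bonds that only change their order are not counted in it.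

The IAO charges on the labelled atoms, at B3LYP-D3(BJ)/def2-SVP, in e, again at the reactant end of the path, the transition state and the product end: N6 -0.29, -0.20, -0.10; N8 0.33, 0.18, -0.03; N9 -0.20, -0.19, -0.22; C7 -0.32, -0.26, -0.17; C2 0.04, 0.03, 0.12. N8 is the middle nitrogen of the azide, drawn with a formal positive charge between the nitrogen that carries the allyl group and the terminal nitrogen; in the drawn product it is an uncharged ring atom, double-bonded to one nitrogen neighbour and single-bonded to the other. According to the computed charges, the largest shift toward negative charge among the labelled atoms on the way to the transition state is N8's: 0.15 e. The larger part of the shift in charge on the labelled atoms takes place after the transition state. N8 joins neither carbon of the alkene, and both of its bonds to the neighbouring nitrogens stand among the changing bonds. Reactant end of the path, transition state, product end: in that order, the sum of the Wiberg orders of the changing bonds that end at one atom: N8 (N6-N8 and N8-N9): 3.84, 3.51, 2.96, the transition state's neither the lowest nor the highest of the three by as much as 0.10. For the closure of the ring from the azide and the alkene, the calculation finds a barrier of 21.9 kcal/mol in electronic energy above the separated molecules at ωB97M-V/def2-TZVP//B3LYP-D3(BJ)/def2-SVP in the gas phase.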